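Student: Which bonds have to be made and broken in this step?

Tutor: Read them off the two sides: `COC(OC)/[C:4]([CH-:9][N+:6]#[C:8]C)=[N:5]\C>>COC(OC)[c:4]1[cH:9][n:6][c:8](C)[n:5]1C`. As drawn, from left to right, this step is a ring closure of a C-imidoyl nitrile ylide to an imidazole. One bond has to be made: C8-N5 forms. None has to be broken. On the left stands an open chain, drawn with a formal positive charge on N6 and a formal negative charge on C9. Its backbone runs from C8 through a triple bond to N6, on to C9, on to C4, and through a double bond to N5. C8 and N5 each carry a methyl group, and these two atoms are the ends of the backbone. C9 carries one hydrogen. C4 carries a dimethoxymethyl group, a carbon with two methoxy groups and one hydrogen. On the right stands a neutral imidazole, a five-membered ring closed by the new bond. In that ring C8 has two nitrogen neighbours, N5 and N6, beside its methyl carbon. N5 has three carbon neighbours: C4, C8 and its methyl carbon. N6 is bonded to C8 and C9 alone.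

A reaction energy is the difference between the reactant and the product, each at its lowest located minimum; only the level of the energy changes: the geometries are those of B3LYP-D3(BJ)/def2-SVP; the energies are electronic, in the gas phase. This step's reaction energy is -62.4 kcal/mol at B3LYP/def2-SVP and -63.4 kcal/mol at B3LYP-D3(BJ)/def2-SVP: the reaction energy shifts by -1.0 kcal/mol. Within the class, over 43 counted steps, the median shift is -2.1 kcal/mol, with eight of ten between -2.8 kcal/mol and -0.8 kcal/mol; this step is among those counted and lies inside that span. Given a further step of the class, its reaction energy at B3LYP/def2-SVP less 2.1 kcal/mol stands for the one at B3LYP-D3(BJ)/def2-SVP; the margin is 1.3 kcal/mol, as far as that span reaches from the median; what the margin covers is the shift's spread among the counted steps, not the error of either level. Applied to this step, the rule turns -62.4 kcal/mol into -64.5 kcal/mol (less 2.1 kcal/mol); the calculation at B3LYP-D3(BJ)/def2-SVP has -63.4 kcal/mol; 1.1 kcal/mol apart, inside the margin.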